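`O=[C:9]1[O:7][CH:6](O)[CH2:3]1`

Which bonds have to be broken, and which have to gain order, among C3-C9, C6-O7, C6-C3 and C9-O7 in `O=[C:9]1[O:7][CH:6](O)[CH2:3]1>>O[CH:6]=[CH2:3].O=[C:9]=[O:7]`? The steps classed with this one are steps that start from one molecule, taken from two public data sets and computed anew; they share one pattern of bonds with it: a carbon-carbon bond breaks, a carbon-oxygen bond breaks, a carbon-carbon single bond becomes a double bond and a carbon-oxygen single bond becomes a double bond. The class takes in which changing bonds share an atom and leaves out all else in a structure; in size the members go up to 9 non-hydrogen atoms.

What is the starting molecule? It is a cyclic ester with a ring of four atoms as drawn: C9, O7, C6 and C3. C9 is the carbonyl carbon: it carries a doubly bonded oxygen outside the ring and is bonded to the ring oxygen O7 and to the methylene carbon C3. C6 is joined to O7 and to C3, and it bears a hydroxyl group and one hydrogen. C3 bears two hydrogens.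

Which bonds break? Two bonds break: C3-C9 and C6-O7. They are opposite sides of the ring and share no atom.

What becomes of the other two ring bonds? C6-C3 rises to a double bond, and C9-O7 rises to a double bond.

What is new in the products? The ring is gone and two molecules stand in its place: vinyl alcohol, with the hydroxyl group on a new carbon-carbon double bond at C6, and carbon dioxide, in which C9 bears two double bonds to oxygen.

What do the reacting atoms form at the saddle point? There C3, C6, O7 and C9 form a ring of four atoms.

Gas phase, electronic energies, barriers from the minimum at the reactant end of the path; the geometries come from B3LYP-D3(BJ)/def2-SVP. The barrier of this step: 33.9 kcal/mol at M06-2X/def2-TZVP; 33.1 kcal/mol at ωB97M-V/def2-TZVP; the move, -0.8 kcal/mol. For that change the class's median is -0.9 kcal/mol over 99 steps computed alike; eight of ten lie between -1.5 kcal/mol and +0.7 kcal/mol; this step lies inside that span. The class moves by -0.9 kcal/mol in the median, by less than its allowance; on a single step the median may help or not; what carries over to a next step computed alike is the barrier at M06-2X/def2-TZVP plus the class's median, with an allowance of 1.6 kcal/mol, as an estimate of the barrier at ωB97M-V/def2-TZVP: in the class itself that held for eight of ten or more of the steps. With nothing added this step's barriers at M06-2X/def2-TZVP and at ωB97M-V/def2-TZVP lie 0.8 kcal/mol apart; with the median added the sum reads 33.0 kcal/mol and misses by 0.1 kcal/mol: within the allowance. This step belongs to the 99 steps counted.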